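Put yourself in the forecaster's place. What could it see? The two structures, the bonds that change, the level, the medium and the question asked. What could it not see? Any number from the calculation, and that is where you start as well.

Here is the step as drawn: `[CH2:5]=[S+:2][O-:1].C=CC(=O)[CH:6]=[CH2:7]>>C=CC(=O)[C@@H:6]1[CH2:5][S:2][O:1][CH2:7]1`. As drawn, from left to right, this step is a 1,3-dipolar cycloaddition of a sulfine (a thiocarbonyl oxide) to an alkene. Partner A is `[CH2:5]=[S+:2][O-:1]`, which bears O1, S2 and C5, and partner B is `C=CC(=O)[CH:6]=[CH2:7]`, which bears C6 and C7.

Read the labels with me. C5 is the carbon of the sulfine, doubly bonded to S2, and S2 carries O1. C6 and C7 are one vinyl group of partner B, and the carbonyl group stands on C6. Two bonds form, C5-C6 and O1-C7. The product holds a five-membered ring of C5, S2, O1, C7 and C6, and the carbonyl group with the second vinyl group stays on C6 as a side chain. C5-S2 and C6-C7 each drop to a single bond.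

Now, what would you reason from that? The forecaster reasoned that the carbonyl group should pull electron density toward C6. It expected C5 to engage C6 most strongly at the saddle point. The forecaster thought the oxygen end a poorer donor, and it expected O1-C7 to stay clearly longer than C5-C6. The forecaster reasoned that both forming bonds should still be long at the saddle point, and it concluded that the transition state should be early. The forecaster judged the sulfine a fairly reactive dipole and the alkene a good partner, and it reasoned that the barrier above the complex should stay well below that of an unactivated alkene.

Now turn to the calculation. The path runs in one stage. Which distances does the saddle point have for the two forming bonds? The optimised structure has a C5-C6 distance of 2.40 Å at the transition state, and then comes a C5-C6 distance of 1.55 Å at the product end of the path. The blind forecast of 2.25 Å for C5-C6 at the transition state is 0.15 Å shorter than the calculated value and counts as a hit.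

Turn to the oxygen end: the calculation places an O1-C7 distance of 1.95 Å and then an O1-C7 distance of 1.42 Å at the product end of the path. The blind forecast of 2.50 Å for O1-C7 at the transition state is 0.55 Å longer than the calculated value. The guess that O1-C7 would stay clearly longer than C5-C6 does not hold: O1-C7 is the shorter of the two.

Distances are one measure, and bonding is another. By bond order is meant the Wiberg bond order in the IAO basis, by charge the IAO charge, at B3LYP-D3(BJ)/def2-SVP. Inside partner A you find C5-S2 with a bond order of 1.43 at the transition state and S2-O1 with a bond order of 1.12. Partner B has C6-C7 with a bond order of 1.42. What about the two new bonds? The bond order of C5-C6 at the transition state, 0.29, is smaller than that of O1-C7, 0.44. Put as shares, C5-C6 stands at 29% of its change in bond order at the transition state, and O1-C7 stands at 44% of its change in bond order. The guess that C5 would engage C6 most strongly does not hold: O1-C7 is further along. On average the two forming bonds stand at 37% of their change in bond order. Where on the path does that leave the transition state? The blind forecast that the transition state would be early holds: this is an early transition state.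

Now the energy. The level is ωB97X-D/def2-TZVP//B3LYP-D3(BJ)/def2-SVP in the gas phase and the energies are given in electronic energy, unless something else is named; a barrier is counted from the complex of the two partners. Reaching the saddle point costs each partner some distortion. The electronic distortion energy of partner A at B3LYP-D3(BJ)/def2-SVP in the gas phase, 12.0 kcal/mol, is larger than that of partner B, 8.1 kcal/mol. Set beside that cost, there is an electronic interaction energy of -15.9 kcal/mol between the two distorted partners at the transition state at B3LYP-D3(BJ)/def2-SVP in the gas phase. The whole step comes with a reaction energy of -28.6 kcal/mol in electronic energy between the minima at the two ends of the path at ωB97X-D/def2-TZVP//B3LYP-D3(BJ)/def2-SVP in the gas phase.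

How high, then, is the climb from the complex to the saddle point? Keeping the structures of the saddle point and of the minima on both sides as B3LYP-D3(BJ)/def2-SVP gave them, the barrier in electronic energy above the complex of the two partners in the gas phase is 11.2 kcal/mol at B3LYP-D3(BJ)/def2-SVP, 9.7 kcal/mol at PBE0-D3(BJ)/def2-SVP, 14.9 kcal/mol at PBE0-D3(BJ)/def2-TZVP, 15.0 kcal/mol at ωB97X-D/def2-SVP and 21.0 kcal/mol at ωB97X-D/def2-TZVP. The blind forecast of 17.0 kcal/mol for the barrier in electronic energy above the complex of the two partners at ωB97X-D/def2-TZVP//B3LYP-D3(BJ)/def2-SVP in the gas phase lies 4.0 kcal/mol under the calculated value.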